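Bonds to account for in `O=[N+]([O-])c1cccc(-[c:3]2[o:8][c:4](=O)[s:9][n:1]2)c1>>O=[C:4]=[O:8].O=[N+]([O-])c1cccc([C:3]#[N+:1][S-:9])c1`: nothing forms between atoms that were apart, and two ring bonds break, C3-O8 and S9-C4. The starting molecule is a five-membered heterocycle whose ring runs C3, O8, C4, S9, N1 and back to C3. C4 is a carbonyl carbon: it carries an exocyclic oxygen and sits between O8 and S9 in the ring. C3 is drawn with a double bond to N1 and a single bond to O8, and it carries the one substituent on the ring, a phenyl group with a nitro group meta to the point of attachment. Nothing else is attached at N1, O8 or S9, and the ring bears no hydrogen. The ring opens into two separate molecules. One is carbon dioxide, made of C4, O8 and the carbonyl oxygen: C4-O8 rises to a double bond, and C4 now bears two double bonds to oxygen. The other is an open chain: C3-N1 rises to a triple bond, N1 bears a formal positive charge and S9 a formal negative one.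

Of this reaction's class 30 reactions are computed by us and summarised on a card (the numbers of one class's reactions, counted together); each is, as drawn, a loss of carbon dioxide from a 1,3,4-oxathiazol-2-one to a nitrile sulfide; they all start from a 1,3,4-oxathiazol-2-one with an aryl, hetaryl, alkyl or substituted alkyl group at position 5. The level is ωB97M-V/def2-TZVP//B3LYP-D3(BJ)/def2-SVP in the gas phase, the energies are electronic, and a barrier counts from the minimum at the reactant end of the path. The card's barriers: median 42.1 kcal/mol; eight in ten from 38.6 kcal/mol to 43.3 kcal/mol. As an estimate for a member left out, the median of the others has a mean absolute error of 1.7 kcal/mol; for 70% of the members it lies within two kcal/mol. The other members' median gives this reaction 42.0 kcal/mol. This reaction's own calculation finds a barrier of 43.3 kcal/mol. Held against the range that eight in ten of the card's barriers fill, this barrier lies at its upper edge, within 0.1 kcal/mol of that end. The estimate stands 1.3 kcal/mol too low, which is smaller than the 1.7 kcal/mol that the card errs by on the mean. At the saddle point, eight of ten of the card's reactions show C3-O8 at 2.01 Å to 2.05 Å; estimate 2.04 Å, calculation 2.04 Å; eight of ten of the card's reactions show S9-C4 at 2.18 Å to 2.25 Å; estimate 2.21 Å, calculation 2.22 Å.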